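`Cc1ccc(-c2cc[c:9](-[c:6]3[n:7][o:1][c:4](=O)[o:5]3)s2)cc1`

I start with what is drawn. C6 sits in a five-membered ring that runs C6, N7, O1, C4, O5. C6 also carries C9, a thiophene ring carbon next to sulfur. N7 is bonded to C6 and O1. O5 links C6 to C4. C4 carries a carbonyl oxygen besides O1 and O5. The other thiophene carbon next to sulfur carries a methylphenyl ring, away from the reacting atoms.

The step as drawn is `Cc1ccc(-c2cc[c:9](-[c:6]3[n:7][o:1][c:4](=O)[o:5]3)s2)cc1>>Cc1ccc(-c2cc[c:9]([N:7]=[C:6]=[O:5])s2)cc1.O=[C:4]=[O:1]`.

As drawn, from left to right, this step is a loss of carbon dioxide from a dioxazolone to an isocyanate (the Lossen type).

I read the bond changes off the drawing. C9-N7 forms. C9-C6, N7-O1 and C4-O5 break. O1, C4 and the carbonyl oxygen end up in carbon dioxide. N7, C6 and O5 end up on C9.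

Now the expectations from the structures. The forecaster reasoned that N7-O1 would go first as the weakest bond in the ring. It thought C9 would then migrate from C6 to N7. It expected C4-O5 to lengthen only modestly by the saddle. So the forecaster concluded that C9-N7 would change before C4-O5. The forecaster argued that a willing thienyl migrating group would keep the barrier moderate. The forecaster judged that the demanding electronic reorganization would put the saddle near the middle of the path. The forecaster pictured carbon dioxide leaving in a later distinct phase, so the path should show two stages.

I fix my terms now. By bond order is meant the Wiberg bond order in the IAO basis, by charge the IAO charge. What follows is electronic energy at B3LYP-D3(BJ)/def2-SVP in the gas phase, with each barrier counted from the minimum at the reactant end of the path, wherever nothing else is named.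

The bonds I watch next are N7-O1 and C4-O5. On the way up, at 25% of the stretch of the path in which the bonds change, the electronic energy at B3LYP-D3(BJ)/def2-SVP in the gas phase is 38.1 kcal/mol above the minimum at the reactant end of the path, with C9-N7 at 2.17 Å (bond order 0.14), C9-C6 at 1.49 Å (0.94), N7-O1 at 1.86 Å (0.48), C4-O5 at 1.90 Å (0.37). Even before the saddle, C4-O5 has lengthened by more than the modest amount the forecaster expected.

Where does the transition state lie? 31% of the stretch of the path in which the bonds change lies before the transition state.

The blind forecast that the transition state would be central holds: at the transition state the four forming and breaking bonds stand, on average, at 44% of their change in bond order; under 40% counts as early and over 60% as late, so it is central; the per cent of the stretch measures something else, the place on the way.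

How high is that saddle? The calculation gives a barrier of 43.5 kcal/mol at ωB97M-V/def2-TZVP//B3LYP-D3(BJ)/def2-SVP in the gas phase, in electronic energy, above the minimum at the reactant end of the path. Beside it I set a barrier of 39.4 kcal/mol at B3LYP-D3(BJ)/def2-SVP in the gas phase, in electronic energy, above the minimum at the reactant end of the path.

The blind forecast of 33.0 kcal/mol for the barrier in electronic energy above the minimum at the reactant end of the path at B3LYP-D3(BJ)/def2-SVP in the gas phase lies 6.4 kcal/mol under the calculated value.

Do the bonds change together or one after the other? The blind forecast that the path would run in two stages does not hold: along the path the bonds change in one stage.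

As to the sequence, the forecast that C9-N7 would change before C4-O5 along the path does not hold: along the path C4-O5 changes before C9-N7. Along the path N7-O1 changes before C9-N7.

I commit to the marks on the stretch, ring bonds in turn. For the ring, C4-O5 is half changed at 20% of the stretch of the path in which the bonds change, and N7-O1 is half changed at 25% of that stretch. Around C9, C9-N7 is half changed at 54% of that stretch, and C9-C6 is half changed at 65% of that stretch.

I go on to C9-N7 and C9-C6 once more. Down the far side, at 98% of the stretch of the path in which the bonds change, the electronic energy at B3LYP-D3(BJ)/def2-SVP in the gas phase is 13.3 kcal/mol below the minimum at the reactant end of the path, with C9-N7 at 1.43 Å (bond order 0.96), C9-C6 at 2.04 Å (0.09), N7-O1 at 2.75 Å (0.00), C4-O5 at 2.57 Å (0.01).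

From the point at 98% of that stretch the energy has 30.1 kcal/mol yet to fall to the minimum at the product end of the path. The step has a reaction energy of -43.4 kcal/mol at B3LYP-D3(BJ)/def2-SVP in the gas phase, in electronic energy, between the minima at the two ends of the path.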